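`CC(C)(c1cccc(Cl)c1)[C:2]#[CH:5].C[S:9][OH:1]`

Both reactions share one partner, `CSO`, and one reacting unit: a terminal alkyne in which C5 carries a hydrogen and C2 is bonded to a carbon bearing two methyl groups. For the 3-chlorophenyl member the reaction is drawn as `CC(C)(c1cccc(Cl)c1)[C:2]#[CH:5].C[S:9][OH:1]>>CC(C)(c1cccc(Cl)c1)[C:2](=[CH2:5])[S@@:9](C)=[O:1]`. The (methoxycarbonyl)methyl member is drawn as `COC(=O)CC(C)(C)[C:2]#[CH:5].C[S:9][OH:1]>>COC(=O)CC(C)(C)[C:2](=[CH2:5])[S@@:9](C)=[O:1]`. Reading the labels across the arrow, the sulfur atom S9 of the partner attaches to C2, and the hydrogen H1 leaves O1 for C5. Two bonds form, C2-S9 and C5-H1, and one breaks, O1-H1, all in the same step. C5-C2 is drawn triple on the left and double on the right, O1-S9 goes from single to double, and C5 ends as a methylene end.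

The one change lies outside this set of atoms. The alkyne is `[CH:5]#[C:2]C(C)(C)c1cccc(Cl)c1` in one member and `[CH:5]#[C:2]C(C)(C)CC(=O)OC` in the other. The carbon that carries the varied group is bonded to C2 and keeps all its bonds, and the group stands one atom beyond the reacting centre. Three questions are open. How high is the barrier in each member? What does each transition state look like? Where does each step end?

What follows is electronic energy at ωB97M-V/def2-TZVP on geometries from B3LYP-D3(BJ)/def2-SVP in the gas phase, with each barrier counted from the separated molecules, wherever nothing else is named. For the barrier, from the 3-chlorophenyl member to the (methoxycarbonyl)methyl member the barrier in electronic energy above the separated molecules at ωB97M-V/def2-TZVP//B3LYP-D3(BJ)/def2-SVP in the gas phase goes up by 3.3 kcal/mol, from 9.5 kcal/mol to 12.8 kcal/mol.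

Now the transition states. The carbon bearing the group is attached to C2, and the next bond to ask about is C2-S9. How long is it in each member? C2-S9 at the transition state of the 3-chlorophenyl member, 2.37 Å, is shorter than that bond at the transition state of the (methoxycarbonyl)methyl member, 2.41 Å.

The full set of distances comes next. The optimised saddle point of the 3-chlorophenyl member has 1.46 Å for C5-H1 and 2.37 Å for C2-S9 and 1.15 Å for O1-H1 at the transition state of the 3-chlorophenyl member. That of the (methoxycarbonyl)methyl member has 1.44 Å for C5-H1 and 2.41 Å for C2-S9 and 1.16 Å for O1-H1 at the transition state of the (methoxycarbonyl)methyl member.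

H1 is the atom in transit, and its two bonds are compared through their bond orders: the bond orders are of Wiberg's kind, in the IAO basis, at B3LYP-D3(BJ)/def2-SVP. How do O1-H1 and C5-H1 stand against each other in each member? At the transition state of the 3-chlorophenyl member, O1-H1 and C5-H1 are about equally far along. Likewise, at the transition state of the (methoxycarbonyl)methyl member, C5-H1 and O1-H1 are about equally far along.

Across the pair, the two members are about the same in the C5-H1 distance, the O1-H1 distance, the mean share of their change in bond order that the three forming and breaking bonds have made and the synchronicity, all at the transition state. On the position along the path, the transition state is central in both members.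

The end of the step remains. Once the product has relaxed, the reaction energy in electronic energy between the separate, relaxed molecules of the two sides at ωB97M-V/def2-TZVP//B3LYP-D3(BJ)/def2-SVP in the gas phase for the 3-chlorophenyl member, -30.9 kcal/mol, is lower than that for the (methoxycarbonyl)methyl member, -28.8 kcal/mol.

Finally, the barrier in electronic energy above the separated molecules at B3LYP-D3(BJ)/def2-SVP in the gas phase for the (methoxycarbonyl)methyl member, 5.0 kcal/mol, is higher than that for the 3-chlorophenyl member, 3.2 kcal/mol.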